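Which bonds have to be made and broken, atom by atom, in this step: `COC[N:10]=[C:1]=[N:2]C.C[C:8](=[O:7])[OH:6]>>COC/[N:10]=[C:1](/[NH:2]C)[O:7][C:8](C)=[O:6]`?

As drawn, from left to right, this step is an addition of a carboxylic acid to a carbodiimide over a ring of six, giving the O-acylisourea.

Two bonds have to be made, N2-H6 and C1-O7, and one has to be broken, O6-H6. On the left stand two molecules. The carbodiimide `C[N:2]=[C:1]=[N:10]COC` has its central carbon C1 doubly bonded to both N2 and N10. A methyl group sits on N2, and a methoxymethyl group sits on N10, bonded through its methylene carbon. In the acid `C[C:8](=[O:7])[OH:6]`, which is acetic acid, O7 is the carbonyl oxygen and O6 is the hydroxyl oxygen carrying H6, and a methyl group sits on C8.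

On the right stands one molecule, `C[NH:2]/[C:1](=[N:10]/COC)[O:7][C:8](C)=[O:6]`. The reacting nitrogen is N2, the methyl-bearing end of the carbodiimide, and it now carries H6. N10, with its methoxymethyl group, takes up neither H6 nor any new bond to the acid. The oxygen that binds C1 is the former carbonyl oxygen O7, while the hydroxyl oxygen O6 is the one that gives up its hydrogen. N2-C1 drops to a single bond. O7-C8 also drops to a single bond, and C8-O6 rises to a double bond, which makes O6 the carbonyl oxygen of the acetyl group now on O7.

Energies, geometries and harmonic frequencies alike come from B3LYP-D3(BJ)/def2-SVP, gas phase; the two reaction energies told here are taken between the separate, relaxed molecules of the two sides, as the product side's energy less the reactant side's; in this class two molecules become one; free energies are for ideal gases at 298.15 K, each species at 1 atm. For this step the calculation gives a reaction energy of -22.6 kcal/mol in electronic energy and of -5.9 kcal/mol in free energy: its correction is +16.7 kcal/mol. +14.6 kcal/mol is the entropy term by itself: two freely moving molecules have become one, which trades translation and rotation for vibration; beside the entropy term stands +2.1 kcal/mol of zero-point energy and thermal enthalpy. Over 22,021 computed steps of every class in which two molecules become one (up to 28 non-hydrogen atoms), the middle one of the corrections is +18.1 kcal/mol; four in five stay between +16.1 kcal/mol and +19.7 kcal/mol; so a step of no known class is estimated by its electronic reaction energy plus 18.1 kcal/mol, with 2.0 kcal/mol as the margin. The margin is too narrow for some kinds of joining, though, whose correction is only about 15 kcal/mol. +15.1 kcal/mol is the median correction of 49 counted steps of this one class; four in five of them lie from +14.5 kcal/mol to +16.5 kcal/mol; this step's own correction lies over that range. To estimate the reaction energy in free energy of a further step of this class, add 15.1 kcal/mol to its electronic reaction energy and allow 1.4 kcal/mol, that range's farthest reach from its median; the margins told here describe the correction's spread, not the reaction energy's accuracy. On this step, by the count of molecules alone, -22.6 kcal/mol plus 18.1 kcal/mol gives -4.5 kcal/mol, 1.4 kcal/mol from the computed -5.9 kcal/mol: inside the count's margin of 2.0 kcal/mol. The class's rule, worked likewise: -22.6 kcal/mol plus 15.1 kcal/mol gives -7.5 kcal/mol, 1.6 kcal/mol from the computed -5.9 kcal/mol, outside the class's margin of 1.4 kcal/mol; the nearer estimate is the coarser one.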